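Before any calculation, the forecaster had only paper: the starting molecules, the product and the list of bonds that change. It had no energy, no length and no charge to go on. The drawing is this: `CC(C)(C)[C:9]#[CH:2].Br[B:7](Br)[Br:1]>>CC(C)(C)/[C:9](=[CH:2]/[Br:1])[B:7](Br)Br`.

As drawn, from left to right, this step is a haloboration of an alkyne, boron and the halogen adding to one side over four centres.

Partner A is `[CH:2]#[C:9]C(C)(C)C`, which bears C2 and C9, and partner B is `Br[B:7](Br)[Br:1]`, which bears Br1 and B7.

Reading the labels, C9 carries the tert-butyl group and C2 is the terminal carbon with its hydrogen. In the product, B7 stands on C9 and Br1 on C2, the two carbons stay joined to each other, and the two remaining bromines stay on boron. Two bonds form and one breaks: C9-B7 forms, C2-Br1 forms and B7-Br1 breaks.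

The forecaster reasoned that boron would act as the electrophile. It pictured the alkyne's pi electrons passing into the empty boron orbital. It expected that a bromine on boron would become more basic as boron turned tetrahedral, and that this bromine would swing over to the other alkyne carbon. Boron on C9 and bromine on C2 should be the less favoured direction, the forecaster argued. Boron would prefer the terminal carbon, because positive charge at the internal carbon would gain from the alkyl group. In the direction drawn, the tert-butyl group would stand next to boron and its bromines, and positive character at C2 would have no alkyl support. The forecaster concluded that the barrier should lie noticeably above that of the other orientation. It should still stay moderate, because partner B should be a strong electrophile and the alkyne should be electron-rich.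

On the geometry, the forecaster expected bonding between carbon and boron to run in front and the bromine transfer to trail. It expected C9-B7 to be fairly short at the transition state and C2-Br1 to be still long, with B7-Br1 only partly stretched. The forecaster concluded that the transition state would be central, since one bond should be well advanced and the other should not.

Now for the calculation. For the energies that come, barriers are counted from the separated molecules; unless something else is named they are given in electronic energy, in the gas phase, at PBE0-D3(BJ)/def2-TZVP//B3LYP-D3(BJ)/def2-SVP. Over the whole step the calculation has a reaction energy of -22.5 kcal/mol in electronic energy between the separate, relaxed molecules of the two sides at PBE0-D3(BJ)/def2-TZVP//B3LYP-D3(BJ)/def2-SVP in the gas phase.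

Then the height of the step. One figure is a barrier of 10.2 kcal/mol in electronic energy above the separated molecules at B3LYP-D3(BJ)/def2-SVP in the gas phase. The second is a barrier of 9.8 kcal/mol in electronic energy above the separated molecules at PBE0-D3(BJ)/def2-TZVP//B3LYP-D3(BJ)/def2-SVP in the gas phase. The blind forecast of 22.0 kcal/mol for the barrier in electronic energy above the separated molecules at PBE0-D3(BJ)/def2-TZVP//B3LYP-D3(BJ)/def2-SVP in the gas phase came out 12.2 kcal/mol too high.

Reaching the transition state asks something of each partner. The electronic distortion energy of partner A at B3LYP-D3(BJ)/def2-SVP in the gas phase, 15.9 kcal/mol, is smaller than that of partner B, 28.6 kcal/mol. The calculation also finds an electronic interaction energy of -34.4 kcal/mol between the two distorted partners at the transition state at B3LYP-D3(BJ)/def2-SVP in the gas phase. On the frontier orbitals, the gap from the HOMO of partner A to the LUMO of partner B at B3LYP-D3(BJ)/def2-SVP, 5.2 eV, is smaller than the gap from the HOMO of partner B to the LUMO of partner A at B3LYP-D3(BJ)/def2-SVP, 9.2 eV.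

Next, the geometry of the saddle point, one bond at a time. The bond from boron to the internal carbon shows a C9-B7 distance of 1.75 Å at the transition state. The forecast of 1.90 Å for C9-B7 came out 0.15 Å too long, which counts as a hit. The finished bond has a C9-B7 distance of 1.56 Å at the product end of the path.

The bond from bromine to the terminal carbon comes to a C2-Br1 distance of 2.69 Å at the transition state. The forecast of 2.60 Å for C2-Br1 came out 0.09 Å too short, which counts as a hit. In the finished molecule there is a C2-Br1 distance of 1.91 Å at the product end of the path.

The bond that breaks shows a B7-Br1 distance of 1.91 Å at the reactant end of the path, and then a B7-Br1 distance of 2.07 Å at the transition state.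

How far has each bond come at that point? Here by bond order is meant the Wiberg bond order in the IAO basis, by charge the IAO charge, at B3LYP-D3(BJ)/def2-SVP. The optimised structure has a C9-B7 bond order of 0.62 at the transition state and a C2-Br1 bond order of 0.15. C9-B7 has covered 63% of the way to its product bond order, and C2-Br1 has covered 14% of the way to its product bond order. Likewise, B7-Br1 has covered 30% of the way to its product bond order. The three forming and breaking bonds have made 36% of their change in bond order on average.

The blind forecast that the transition state would be central does not hold: the transition state is early.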